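What do the reacting atoms of this step carry, and how far along its path does its saddle point lie compared with other steps of its kind?

Start with the groups on the reacting atoms, which you can read straight off the drawing: `C[C:9]#[N+:7][CH2-:3].CS[CH:5]=[CH2:6]>>CS[C@@H:5]1[C:9](C)=[N:7][CH2:3][CH2:6]1`. The molecule on the far left is a short chain of C9, N7 and C3. A methyl group sits on C9, and C9 is joined to N7 by a triple bond. N7 carries the formal positive charge and has just its two neighbours, C9 and C3. C3 is a methylene end with the formal negative charge, and it bears two hydrogens.

The partner is a small alkene with a sulfur on it. C5 is the alkene carbon that bears the methylthio group, attached through sulfur, and one hydrogen. C6 is the other alkene carbon, a methylene end with two hydrogens. The methyl group on C9 and the methylthio group on C5 are the two substituents on the reacting atoms.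

As drawn, from left to right, this step is a 1,3-dipolar cycloaddition of a nitrile ylide to an alkene.

Now let us walk through the step. The ylide offers its two chain ends, C9 and C3, and the alkene offers C5 and C6. Two bonds form. The new bond C9-C5 joins the chain end with the methyl group to the alkene carbon with the sulfur. The new bond C3-C6 joins the two methylene ends. C5-C6 drops to a single bond. The triple bond of the ylide appears in the product as a double bond, and the methyl group stays on its carbon, C9, which is now doubly bonded to the nitrogen. The formal charges on N7 and C3 are gone from the drawing, and the product is neutral.

Each substituent stays where it was. C5 keeps its methylthio group and its hydrogen, and it now has C9 and C6 as carbon neighbours. C3 and C6 are each a methylene with two hydrogens, and they are bonded to one another. The product as drawn is a five-membered ring with one nitrogen in it. Read round the ring, the atoms run C5, C9, N7, C3, C6 and back to C5.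

Energies are electronic, at B3LYP-D3(BJ)/def2-SVP in the gas phase, counted from the complex of the two partners; how far a bond has come means the share made of its change in Wiberg bond order between the path's two ends. 9.9 kcal/mol up to the saddle point, -66.3 kcal/mol from end to end of the path. The saddle point has C9-C5 at 2.39 Å (bond order 0.23) and C3-C6 at 2.52 Å (bond order 0.25). On the mean the two forming bonds have come 24% of their way at the saddle point; the 166 steps of its class computed alike show a median of 23%, eight of ten between 17% and 27%: this step lies inside that span. Cut in two at their median reaction energy, -61.9 kcal/mol, these steps part so: the more downhill half has its saddle points at a median of 22%, the other half at 24%: in this class the bonds have come less far at the saddle points of the more downhill steps; this step is of the more downhill half. Three classes computed alike, in the order of their median reaction energies, each with that median and with the median of how far the bonds have come at its saddle points: this step's class, 166 steps: -61.9 kcal/mol, 23%; a four-electron ring opening of a 2H-oxete, 209 steps: -27.6 kcal/mol, 48%; a retro-Diels-Alder loss of an alkyne from a 7-oxanorbornadiene to a furan, 90 steps: +11.2 kcal/mol, 60%. Eight of ten or more of the steps of this step's class keep within 6 points of its median; allow for as much on a next step of the class; less far the more downhill that next step is. For steps of this kind the more reliable ωB97M-V/def2-TZVP puts the reaction energy about 8 kcal/mol lower than B3LYP-D3(BJ)/def2-SVP does, which would make it about -74 kcal/mol for this step. At ωB97M-V/def2-TZVP the median reaction energy for this step's class would be about -70 kcal/mol in place of -61.9 kcal/mol.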